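`CC(C)/[CH:2]=[S+:7]/[O-:9].C[C:8](C=O)=[CH2:1]`

I start with the ring of five reacting atoms at the saddle point, C2, S7, O9, C8 and C1, in the step `CC(C)/[CH:2]=[S+:7]/[O-:9].C[C:8](C=O)=[CH2:1]>>CC(C)[C@H:2]1[S:7][O:9][C@@:8](C)(C=O)[CH2:1]1`. As drawn, from left to right, this step is a 1,3-dipolar cycloaddition of a sulfine (a thiocarbonyl oxide) to an alkene. I read the left side. C2 carries an isopropyl group and a hydrogen, and it is double-bonded to S7. S7 holds O9, with the positive charge drawn on sulfur and the negative charge on oxygen. In the other molecule, C8 carries a methyl group and a formyl group, and it is double-bonded to the methylene end C1. Now the right side. C2-C1 is a new bond. O9-C8 is a new bond. C2-S7 drops to a single bond. C1-C8 drops to a single bond. The saddle point is endo, with the formyl group s-trans to the reacting C1-C8 double bond.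

I fix the geometry next. The saddle point and the minima on both sides were optimised at B3LYP-D3(BJ)/def2-SVP. Every other level here is a single point on those geometries. Two things are open. How far does each level shift the barrier? How high is the barrier at each one? Energies are given in electronic energy at B3LYP-D3(BJ)/def2-SVP in the gas phase, unless something else is named, and a barrier is counted from the separated molecules.

I take the shifts first. I begin with the level that keeps the basis set of the geometry's own level. Going from B3LYP-D3(BJ)/def2-SVP to PBE0-D3(BJ)/def2-SVP//B3LYP-D3(BJ)/def2-SVP, in electronic energy in the gas phase, moves the barrier, counted from the separated molecules, by 0.4 kcal/mol, which counts as about the same. I turn to the two levels that share a second basis set. For one of them, going from B3LYP-D3(BJ)/def2-SVP to M06-2X/6-311+G(d,p)//B3LYP-D3(BJ)/def2-SVP, in electronic energy in the gas phase, raises the barrier, counted from the separated molecules, by 6.1 kcal/mol. For the other, going from B3LYP-D3(BJ)/def2-SVP to ωB97X-D/6-311+G(d,p)//B3LYP-D3(BJ)/def2-SVP, in electronic energy in the gas phase, raises the barrier, counted from the separated molecules, by 8.4 kcal/mol. The remaining level has a basis set of its own. There, going from B3LYP-D3(BJ)/def2-SVP to ωB97M-V/def2-TZVP//B3LYP-D3(BJ)/def2-SVP, in electronic energy in the gas phase, raises the barrier, counted from the separated molecules, by 12.1 kcal/mol.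

Now the barriers themselves, in the same order. The geometry's own level comes out with a barrier of 5.0 kcal/mol in electronic energy above the separated molecules at B3LYP-D3(BJ)/def2-SVP in the gas phase. Next I write down a barrier of 4.6 kcal/mol in electronic energy above the separated molecules at PBE0-D3(BJ)/def2-SVP//B3LYP-D3(BJ)/def2-SVP in the gas phase. Then comes a barrier of 11.1 kcal/mol in electronic energy above the separated molecules at M06-2X/6-311+G(d,p)//B3LYP-D3(BJ)/def2-SVP in the gas phase. The calculation goes on with a barrier of 13.4 kcal/mol in electronic energy above the separated molecules at ωB97X-D/6-311+G(d,p)//B3LYP-D3(BJ)/def2-SVP in the gas phase. I close this row with a barrier of 17.1 kcal/mol in electronic energy above the separated molecules at ωB97M-V/def2-TZVP//B3LYP-D3(BJ)/def2-SVP in the gas phase.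

One question remains. What separates the two sides of the step? I keep the order of levels. The geometry's own level has a reaction energy in electronic energy between the separate, relaxed molecules of the two sides at B3LYP-D3(BJ)/def2-SVP in the gas phase that comes to -42.4 kcal/mol. Next stands a reaction energy in electronic energy between the separate, relaxed molecules of the two sides at PBE0-D3(BJ)/def2-SVP//B3LYP-D3(BJ)/def2-SVP in the gas phase that comes to -49.7 kcal/mol. Then I note a reaction energy in electronic energy between the separate, relaxed molecules of the two sides at M06-2X/6-311+G(d,p)//B3LYP-D3(BJ)/def2-SVP in the gas phase that comes to -45.7 kcal/mol. After that comes a reaction energy in electronic energy between the separate, relaxed molecules of the two sides at ωB97X-D/6-311+G(d,p)//B3LYP-D3(BJ)/def2-SVP in the gas phase that comes to -40.5 kcal/mol. I end on a reaction energy in electronic energy between the separate, relaxed molecules of the two sides at ωB97M-V/def2-TZVP//B3LYP-D3(BJ)/def2-SVP in the gas phase that comes to -34.5 kcal/mol.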